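How far along its path does the saddle point lie when this substituted lactone comes apart, and where does that stand among steps of its kind?

Let us begin at the reactant end of the path, where every bond is as drawn in `C[C:9]1(C)[C:4](=O)[O:5][C@H:3]1C(=O)C(F)(F)F`. The whole change, with labels on the reacting atoms, is `C[C:9]1(C)[C:4](=O)[O:5][C@H:3]1C(=O)C(F)(F)F>>C[C:9](C)=[C:4]=O.O=C(C(F)(F)F)[CH:3]=[O:5]`.

As drawn, from left to right, this step is a [2+2] cycloreversion of a beta-lactone to a ketene and a carbonyl compound.

Go round the ring of the reactant. It has four atoms: C3, O5, C4 and C9. C4 is the carbonyl carbon of the ring. It carries an oxygen atom by a double bond outside the ring, and its two ring neighbours are O5 and C9, which makes the ring a cyclic ester. C9 bears two methyl groups and no hydrogen. Its ring neighbours are C4 and C3. C3 bears one hydrogen and is a stereocentre as drawn. Its ring neighbours are O5 and C9, and outside the ring it is joined to a ketone carbonyl carbon, whose other neighbour is the trifluoromethyl group. A trifluoroacetyl group therefore stands on C3, right beside the ring oxygen, while the two methyl groups stand on the neighbouring ring carbon.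

Now read across to the right-hand side. Two bonds break, and they lie opposite each other in the ring: C9-C3 breaks, and O5-C4 breaks. The two remaining ring bonds stay in place, and each gains order: C9-C4 rises to a double bond, and C3-O5 rises to a double bond. The ring is gone, and each product takes two of its four atoms.

C9 and C4 leave as the ketene `C[C:9](C)=[C:4]=O`. There C4 keeps its outer oxygen and has a double bond on each side, and C9 keeps both methyl groups. C3 and O5 leave as the carbonyl compound `[O:5]=[CH:3]C(=O)C(F)(F)F`. There C3 is an aldehyde carbon that keeps its hydrogen, with three neighbours, so it is a stereocentre no longer. The ketone carbonyl and the trifluoromethyl group stay on C3 as they were, and this product has two carbonyl groups side by side.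

How far a bond has come means the share that it has made of its change in Wiberg bond order between the path's two ends; energies are electronic, at B3LYP-D3(BJ)/def2-SVP, in the gas phase, counted from the minimum at the reactant end of the path. 56.2 kcal/mol is the barrier, +31.0 kcal/mol the reaction energy. At the saddle point C9-C3 measures 2.18 Å (bond order 0.33) and O5-C4 measures 2.02 Å (bond order 0.28). On the mean the two breaking bonds have come 70% of their way at the saddle point; the 143 steps of its class computed alike show a median of 62%, eight of ten between 55% and 68%: this step lies over the upper end of that span. Of these steps the half with a reaction energy of +25.4 kcal/mol or under has its saddle points at a median of 57%, the other half at 65%: in this class the bonds have come less far at the saddle points of the less uphill steps; this step is of the more uphill half. Its class beside two others computed alike, in the order of their median reaction energies; each gives that median and the median of how far the bonds have come at the saddle points: 78 steps of the kind a Diels-Alder reaction with an alkyne as the dienophile: -54.9 kcal/mol, 29%; 53 steps of the kind a [2+2] cycloaddition of a ketene with an alkene to a cyclobutanone: -28.4 kcal/mol, 41%; this step's own class, 143 steps: +25.4 kcal/mol, 62%. A next step of this step's class has 7 points to allow for around the class's median: eight of ten or more of its steps keep within that; less far the less uphill that next step is.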